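`[BH3-:9][NH3+:7].C[C@H](OC(F)(F)F)[CH:5]=[O:3]>>[BH2:9][NH2:7].C[C@H](OC(F)(F)F)[CH2:5][OH:3]`

`[BH3-:9][NH3+:7].C[C@H](c1ccc(Br)cc1)[CH:5]=[O:3]>>[BH2:9][NH2:7].C[C@H](c1ccc(Br)cc1)[CH2:5][OH:3]`

The pair shown is made of two reactions of a single class: from left to right as drawn, a transfer of two hydrogens from an amine borane to a carbonyl group each time.

Both reactions share one reagent and one set of reacting atoms. On the left-hand side stands the amine borane, with H9 on boron B9 and H7 on nitrogen N7, beside an aldehyde whose carbonyl group joins C5 and O3. As drawn, B9 carries a formal negative charge and N7 a formal positive one. On the right-hand side stands a neutral boron-nitrogen compound that lacks H9 and H7, beside a primary alcohol in which C5 bears the former H9 and O3 bears the former H7. Two bonds are new on that side, H9-C5 and H7-O3. Two are gone, B9-H9 and H7-N7. C5-O3 drops to a single bond. The one change from member to member lies in the substituent on the carbon next to C5, a carbon that also carries a methyl group and a hydrogen. In the trifluoromethoxy member this carbon bears the trifluoromethoxy group through its oxygen atom, and the three fluorines stand on the carbon beyond that oxygen. In the 4-bromophenyl member the same carbon bears a benzene ring through one ring carbon, and the bromine stands on the ring carbon opposite. On each side of each reaction the changed group keeps this place: next to C5, an atom whose bonds change.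

The reaction energies compared are electronic ones, from the single level B3LYP-D3(BJ)/def2-SVP; right-hand side less left-hand side, taken between the separate, relaxed molecules of the two sides: that is either member's reaction energy; a difference of 1.0 kcal/mol or less is too close to call; above that, the lower reaction energy is the more negative or less positive one; reactants and products keep their gas-phase structures, and the solvent model is applied to these in a single-point calculation. In the gas phase the reaction energy of the trifluoromethoxy member is -26.3 kcal/mol and that of the 4-bromophenyl member -22.6 kcal/mol; the difference comes to 3.7 kcal/mol, and the lower value belongs to the trifluoromethoxy member. Taken in a conductor-like polarizable continuum model of toluene, the reaction energy is -20.5 kcal/mol in the trifluoromethoxy member's case and -16.4 kcal/mol in the 4-bromophenyl member's: a difference of 4.1 kcal/mol, and the trifluoromethoxy member lies lower. Subtracting the trifluoromethoxy member's reaction energy from the 4-bromophenyl member's gives the energy of a formal exchange: the 4-bromophenyl member's reaction forwards, the trifluoromethoxy member's backwards. As the medium changes, the trifluoromethoxy member's reaction energy shifts by +5.8 kcal/mol, the 4-bromophenyl member's by +6.2 kcal/mol; the difference between the two changes by 0.4 kcal/mol, from +3.7 kcal/mol to +4.1 kcal/mol. From 249 reactions of this class 271 pairs were formed and counted: by size, reaction energies shift by 5.8 kcal/mol in the median and differences change by 0.4 kcal/mol; eight in ten differences change by no more than 0.7 kcal/mol; 198 pairs can be ranked in the gas phase, and in the conductor-like model of toluene the ranking is unchanged in 190, reversed in none and lost, as too close, in 8; this pair is part of that count. If the pair is a new one of this class, take the difference in the conductor-like model of toluene to be its value in the gas phase: within 0.7 kcal/mol of that value eight times out of ten; in 190 of the 198 ranked pairs the lower member stays the same; single reaction energies are shifted at least twice as much, 5.8 kcal/mol against 0.4 kcal/mol in the median; the 0.7 kcal/mol reflects how the differences scatter, not how accurate the continuum model is. Held against that rule, this pair's difference changes by 0.4 kcal/mol, within the rule's 0.7 kcal/mol; the trifluoromethoxy member stays the lower member, in the gas phase and in the conductor-like model of toluene.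

How often such an estimate holds was counted on some computed cases of the class; for further cases it may hold less often.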